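Let us put the ring on the board, the five atoms in which the bonds change, drawn here for the ethoxycarbonyl member: `C[N:5]=[N+:6]=[N-:2].CCOC(=O)[CH:1]=[C:4](C)C>>CCOC(=O)[C@H:1]1[N:2]=[N:6][N:5](C)[C:4]1(C)C`. Going round it we meet C1, C4, N5, N6 and N2, and then we are back at C1. The three nitrogens come from `C[N:5]=[N+:6]=[N-:2]`, the same molecule in all four members, with its methyl group on N5. The two carbons come from the double bond of the partner, here `CCOC(=O)[CH:1]=[C:4](C)C`. C4 carries two methyl groups in every member, and C1 carries one hydrogen and the group that varies.

Two bonds form in the same step, N5-C4 and N2-C1. As drawn, C4-C1 drops to a single bond, and N5-N6 drops to a single bond. Each product is a ring of five atoms with a double bond between N2 and N6 and the methyl group still on N5. This much is common ground: all four transition states have a ring of five reacting atoms, and the carbons that take up the new bonds are C4 and C1 in each.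

What differs is attached directly to C1, one of the two carbons of the ring. In the ethoxycarbonyl member, C1 bears a carbonyl carbon, which carries a double-bonded oxygen and the ethoxy oxygen. In `C[C:4](C)=[CH:1]OC(C)C`, the isopropoxy member, C1 bears an oxygen. In `C[C:4](C)=[CH:1]C1CCC1`, the cyclobutyl member, C1 bears a ring carbon with carbon and hydrogen around it. In `C[C:4](C)=[CH:1]C1OCCO1`, the 1,3-dioxolan-2-yl member, C1 bears a ring carbon that stands between two oxygens. The drawing alone gives us a grouping: the isopropoxy member attaches through oxygen, and the other three attach through carbon. Among those three, the ethoxycarbonyl and 1,3-dioxolan-2-yl members have oxygen on the attached carbon, and the cyclobutyl member has none there.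

So the questions go up beside the drawings. How high is the climb for each member? And which other quantity changes along with it from member to member: the reaction energy, the progress of the forming bonds, their lengths, or the evenness with which they form?

We need our convention for the energies: unless something else is named, barriers are counted from the separated molecules and given in electronic energy, in the gas phase, at ωB97M-V/def2-TZVP//B3LYP-D3(BJ)/def2-SVP. Computed, the climbs go onto the board in rising order of the barrier in electronic energy above the separated molecules at ωB97M-V/def2-TZVP//B3LYP-D3(BJ)/def2-SVP in the gas phase: the 1,3-dioxolan-2-yl member, 18.1 kcal/mol, and the ethoxycarbonyl member, 18.3 kcal/mol, about the same; the cyclobutyl member, 20.4 kcal/mol; the isopropoxy member, 22.4 kcal/mol. The calculation finds a range of 4.3 kcal/mol between the lowest and the highest value of the barrier in electronic energy above the separated molecules at ωB97M-V/def2-TZVP//B3LYP-D3(BJ)/def2-SVP in the gas phase in the series.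

The computed reaction energies go beneath them in rising order of the reaction energy in electronic energy between the separate, relaxed molecules of the two sides at ωB97M-V/def2-TZVP//B3LYP-D3(BJ)/def2-SVP in the gas phase: the 1,3-dioxolan-2-yl member, -34.4 kcal/mol, and the cyclobutyl member, -33.5 kcal/mol, about the same; the isopropoxy member, -32.2 kcal/mol; the ethoxycarbonyl member, -27.1 kcal/mol. Does the reaction energy go along with the barrier here?

Among the four members, in two of the four pairs that differ in both, the lower barrier in electronic energy above the separated molecules at ωB97M-V/def2-TZVP//B3LYP-D3(BJ)/def2-SVP in the gas phase goes with the lower reaction energy between the separate, relaxed molecules of the two sides, in the other two with the higher: the two do not go one way together; in one further pair the barrier differs though the reaction energy does not.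

We move on to the two forming bonds. One definition comes before we ask how far they have come: by bond order is meant the Wiberg bond order in the IAO basis, at B3LYP-D3(BJ)/def2-SVP. Where on the path does the saddle point stand? In the calculation, the transition state is early in all four members. Member by member, on average the two forming bonds stand at 36% of their change in bond order at the transition state of the ethoxycarbonyl member, and on average the two forming bonds stand at 34% of their change in bond order at the transition state of the isopropoxy member. Beside these, on average the two forming bonds stand at 33% of their change in bond order at the transition state of the cyclobutyl member, and on average the two forming bonds stand at 33% of their change in bond order at the transition state of the 1,3-dioxolan-2-yl member.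

Now each bond on its own. How long is N5-C4 across the members? In the optimised structures, in rising order of the length of N5-C4 at the transition state: the ethoxycarbonyl member, 2.08 Å; the 1,3-dioxolan-2-yl member, 2.19 Å, and the isopropoxy member, 2.19 Å, and the cyclobutyl member, 2.21 Å, about the same. And N2-C1? Here, in rising order of the length of N2-C1 at the transition state: the cyclobutyl member, 2.14 Å, and the isopropoxy member, 2.15 Å, and the 1,3-dioxolan-2-yl member, 2.16 Å, about the same; the ethoxycarbonyl member, 2.20 Å.

Which of the two new bonds has come further in the ethoxycarbonyl member? In that structure, N2-C1 at the transition state of the ethoxycarbonyl member, 2.20 Å, is longer than N5-C4, 2.08 Å, and N5-C4 and N2-C1 are about equally far along at the transition state of the ethoxycarbonyl member.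

One quantity remains on our list: how evenly do the two forming bonds change? The computed structures carry a synchronicity of 0.94 at the transition state of the ethoxycarbonyl member and a synchronicity of 0.93 at the transition state of the isopropoxy member. Beside them stand a synchronicity of 0.90 at the transition state of the cyclobutyl member and a synchronicity of 0.95 at the transition state of the 1,3-dioxolan-2-yl member.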